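`[CH:5]#[N+:6][O-:9].COc1ccc(C[C:3]#[CH:8])cc1>>COc1ccc(C[c:3]2[o:9][n:6][cH:5][cH:8]2)cc1`

`Cl[C:5]#[N+:6][O-:9].COc1ccc(C[C:3]#[CH:8])cc1>>COc1ccc(C[c:3]2[o:9][n:6][c:5](Cl)[cH:8]2)cc1`

The two reactions drawn here belong to one class: read from left to right, each is a 1,3-dipolar cycloaddition of a nitrile oxide to an alkyne.

The alkyne is identical in the hydrogen member and the chloro member: a terminal alkyne whose triple bond joins C3 and C8. C8 carries a hydrogen atom; C3 carries a methylene group, and that methylene group is attached to a benzene ring with a methoxy group in the para position. The other partner contains the three-atom chain C5, N6, O9 in both members, with a triple bond between C5 and N6, a formal positive charge on N6 and a formal negative charge on O9. Two bonds form: C5-C8 joins the carbon end of the chain to the terminal alkyne carbon, and O9-C3 joins the oxygen end to the alkyne carbon that bears the methylene group. No bond is drawn as breaking: N6 stays bonded to both C5 and O9, and C3 stays bonded to C8. The one group that differs sits on C5: a hydrogen atom in the hydrogen member, a chlorine atom in the chloro member. C5 is an atom that gains a bond, C5-C8, so the group stands directly on a reacting atom. The product of each member is an isoxazole, a ring of five atoms in the sequence C3, O9, N6, C5, C8, with the methylene-linked methoxyphenyl unit on C3 and the varied group retained on C5.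

At 1.0 kcal/mol or less a gap counts as too close to call; each structure is optimised at B3LYP-D3(BJ)/def2-SVP, and the harmonic frequencies are computed on it at the same level; both members' barriers are counted from the separated molecules; the level B3LYP-D3(BJ)/def2-SVP and the gas phase apply to every barrier here; for the free energies every molecule counts as an ideal gas at 1 atm and 298.15 K; two freely moving molecules have become one body at the saddle point, which trades translation and rotation for vibration, and the free energy counts this trade where the electronic energy does not. For the hydrogen member the barrier in electronic energy is 11.1 kcal/mol, for the chloro member it is 5.3 kcal/mol; the chloro member's is the lower by 5.8 kcal/mol. In free energy, the hydrogen member has a barrier of 21.8 kcal/mol and the chloro member one of 17.6 kcal/mol; the chloro member's is the lower by 4.2 kcal/mol. Going from electronic energy to free energy, the barrier of the hydrogen member moves by +10.7 kcal/mol, that of the chloro member by +12.3 kcal/mol; the chloro member's barrier less the hydrogen member's makes a gap of -5.8 kcal/mol before the change and of -4.2 kcal/mol after, a move of 1.6 kcal/mol. Taking the counted pairs of the class together, 182 pairs of 139 reactions, by size, the median move is 12.2 kcal/mol for a barrier and 0.6 kcal/mol for a gap, and eight gaps of ten move by 1.2 kcal/mol or less; where the gap is called in electronic energy, in 99 pairs, the order holds in free energy in 81, turns in 1 and is too close to call in 17; the count takes in this pair too. Should a further pair of this class come up, the gap in free energy is usually found within 1.2 kcal/mol of the gap in electronic energy; against a gap's 0.6 kcal/mol, a barrier's own median move is 12.2 kcal/mol: twice as much or more; how true the harmonic treatment is lies outside these numbers. For this pair the gap's move is 1.6 kcal/mol: beyond the 1.2 kcal/mol that covers eight cases of ten; the chloro member has the lower barrier in electronic energy and in free energy alike: the order holds.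

How often such an estimate holds was counted on some computed cases of the class; for further cases it may hold less often.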